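Which bonds change in the step `[CH:6](/C(c1ccc(c2c1OC(C=C2)(C)C)OC)=O)=[CH:2]\c1c2c(cccc2)ccc1.o1[cH:1][cH:3][cH:8][cH:4]1>>c1c2c(c([C@H:2]3[C@@H:6]([C@H:4]4O[C@@H:1]3[CH:3]=[CH:8]4)C(=O)c3c4OC(C)(C)C=Cc4c(cc3)OC)cc1)cccc2`, what does its transition state look like, and how high is its barrier?

On the substrate, the alkene carbon C6 carries the ketone carbonyl group, and the carbonyl carbon is joined to a benzene ring that bears a methoxy group and a fused oxygen ring with two methyl groups on one carbon. The other alkene carbon, C2, carries a naphthalene ring, and each of the two alkene carbons holds one hydrogen. In the furan, C1 and C4 are the two carbons bonded to the ring oxygen, C3 is bonded to C1, and C8 is bonded to C4. This is a Diels-Alder reaction.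

Two bonds form, C2-C1 and C6-C4, and none breaks. C6-C2 turns into a single bond, C1-C3 and C8-C4 each drop to a single bond, and C3-C8 becomes double. In the product, the ring C6, C2, C1, C3, C8, C4 is closed, the oxygen bridges C1 and C4, C6 keeps the carbonyl group, and C2 keeps the naphthalene ring.

This leaves four questions. Are the two new bonds equally long at the saddle point? How far have the bonds of the two partners changed there? Which partner gives up charge? How large is the barrier, and what energy does the product have? The origin of the energies and coordinates is OrbMol v2, which is a neural network potential. The potential stands in for ωB97M-V with def2-TZVPD. A small network trained on similar steps at the potential's target DFT level corrected both geometries and energies.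

On the first question, C6-C4 at the saddle point, 2.15 Å, is longer than C2-C1, 2.05 Å. For the second, GFN2-xTB gave the Wiberg bond orders and the charges. The two new bonds appear as C2-C1 with a bond order of 0.40 at the transition state and C6-C4 with a bond order of 0.34. The alkene unit of the substrate has C6-C2 with a bond order of 1.36. The furan ring carries C1-C3 with a bond order of 1.29, C3-C8 with a bond order of 1.56 and C8-C4 with a bond order of 1.31.

Now the charge: the furan has given up electron density at the transition state, and the substrate has taken up electron density at the saddle point.

Next come the energies. Barriers are counted from the complex of the two partners, as gas-phase electronic energy. This step has an activation barrier of 24.8 kcal/mol. For the product side, the computation shows a -5.3 kcal/mol reaction energy, from the first minimum to the last. One conformer and arrangement of the partners was followed, and a lower one is not ruled out. The carbonyl group on the alkene lies under the diene (endo), and the other approach is not told here.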